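Beyond the ketone oxygen, two groups sit on the four-membered carbon ring at the left of `O=[C:9]1[CH:1]=[C:3](Cl)[C@@H:8]1c1ccco1>>O=[C:9]=[CH:1]/[C:3](Cl)=[CH:8]/c1ccco1`: a chlorine atom and a furan ring. The step drawn here, read from left to right, is an electrocyclic ring opening of a cyclobutenone to a vinylketene. In the reactant, C9 is the ketone carbon, singly bonded to C1 and C8. C1 carries a hydrogen and is doubly bonded to C3, which bears the chlorine atom. C8 carries a hydrogen and the furan ring, joined through the furan carbon next to its oxygen, and it is a stereocentre of defined configuration. The product is an open chain of four carbons ending in the ketene unit, with C9 doubly bonded to its oxygen and to C1. C9-C8 breaks, which leaves C9 and C8 at opposite ends of that chain. C9-C1 rises to a double bond, C3-C8 rises to a double bond, and C1-C3 drops to a single bond. Across C3-C8 the drawing sets C1 trans to the furan ring, which places the chlorine atom cis to it. C8, a member of that double bond, is no stereocentre in the product. One set of geometries, optimised at B3LYP-D3(BJ)/def2-SVP, serves both levels; the energies are electronic, in the gas phase; reaction energies are differences between the minima at the two ends of the path. The reaction energy of this step is -6.0 kcal/mol at M06-2X/def2-TZVP, -3.2 kcal/mol at ωB97M-V/def2-TZVP, a shift of +2.8 kcal/mol. For this class (127 counted steps), the shift has its median at +2.6 kcal/mol; +2.1 kcal/mol to +3.4 kcal/mol holds eight of ten; this step is among those counted and lies inside that span. On a further step of the class, add 2.6 kcal/mol to the value at M06-2X/def2-TZVP, and the result estimates its reaction energy at ωB97M-V/def2-TZVP, with a margin of 0.8 kcal/mol, as far as that span reaches from the median; it is the shift's spread that the margin measures: how near either level comes to the true value is another matter. For this step the rule yields -6.0 kcal/mol plus 2.6 kcal/mol, that is -3.4 kcal/mol, against -3.2 kcal/mol at ωB97M-V/def2-TZVP; the difference, 0.2 kcal/mol, is inside the margin.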